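Which groups sit on the atoms that react in `[CH:2]#[N+:5][CH2-:6].C[C:1](C)=[CH:8]C#N>>C[C:1]1(C)[CH2:6][N:5]=[CH:2][C@@H:8]1C#N`? The left side holds two molecules. In one, C2 carries a single hydrogen and is triple-bonded to N5, and N5 is bonded to the methylene end, C6. As drawn, N5 bears a positive formal charge and C6 a negative one. In the other, C1 carries two methyl groups and C8 carries one hydrogen and a cyano group, and a double bond joins C1 to C8.

What kind of step is this? The step drawn here, read from left to right, is a 1,3-dipolar cycloaddition of a nitrile ylide to an alkene.

Which bonds change? Two bonds form, and each joins one end of the ylide to one carbon of the alkene. C2-C8 forms between the hydrogen-bearing end of the ylide and the alkene carbon that holds the cyano group. C6-C1 forms between the methylene end of the ylide and the alkene carbon that holds the two methyl groups. C8-C1 drops to a single bond.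

What is new in the product? It has a five-membered ring, made up of C1, C6, N5, C2 and C8. C1 bears its two methyl groups and now has two ring bonds. C6 is a ring methylene. C2 keeps its hydrogen and has a double bond to N5, where the ylide has a triple bond. C8 bears its hydrogen and cyano group and is a stereocentre, drawn in one configuration. No formal charge remains.

On geometries from B3LYP-D3(BJ)/def2-SVP throughout: electronic energies in the gas phase, with barriers from the separated molecules.

6.0 kcal/mol at B3LYP-D3(BJ)/def2-SVP, 8.7 kcal/mol at ωB97M-V/def2-TZVP: this step's barrier moves by +2.7 kcal/mol between the two. In its class, 102 steps computed alike, the same change comes to +2.7 kcal/mol in the median and to between +2.2 kcal/mol and +3.2 kcal/mol in eight of ten: this step lies inside that span. In eight of ten or more of these steps the class's median, added to the barrier at B3LYP-D3(BJ)/def2-SVP, gave the barrier at ωB97M-V/def2-TZVP to within 0.5 kcal/mol: on a next step of the class computed alike allow for that much. For this step too the sum came within the allowance: 8.7 kcal/mol, 0.0 kcal/mol from its barrier at ωB97M-V/def2-TZVP.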